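`C[N:1]([C:7](C(F)F)=[O:4])[SiH:9](C)C>>C/[N:1]=[C:7](\C(F)F)[O:4][SiH:9](C)C`

`C[N:1]([C:7](c1ccccc1Cl)=[O:4])[SiH:9](C)C>>C/[N:1]=[C:7](\c1ccccc1Cl)[O:4][SiH:9](C)C`

As drawn, from left to right, either reaction is a 1,3-shift of a silyl group from nitrogen to oxygen.

Same in both: the reacting core. Each reactant is an amide. N1 carries a methyl group and a dimethylsilyl group and is bonded to the carbonyl carbon C7, whose oxygen is O4. Si9 is the silicon, and it keeps its hydrogen and its two methyl groups throughout. The bond changes are identical for the two reactions: Si9-O4 forms and Si9-N1 breaks, while N1-C7 rises to a double bond and C7-O4 drops to a single bond.

The one thing changed is the group on C7. In the difluoromethyl member, that group is a carbon carrying two fluorines and one hydrogen. In the 2-chlorophenyl member, it is a benzene ring with a chlorine on the ring carbon adjacent to the point of attachment. Either group sits directly on C7, the atom bonded to both N1 and O4, and C7 itself is part of neither Si9-O4 nor Si9-N1. The products are silyl imidates, with the dimethylsilyl group on O4 and the varied group still on C7.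

At 1.0 kcal/mol or less a gap counts as too close to call; every barrier below is an electronic energy at B3LYP-D3(BJ)/def2-SVP; the energies in both media rest on the geometries optimised in the gas phase; for either member a barrier is the height above the reactant at its lowest located minimum. In the gas phase, the difluoromethyl member has a barrier of 18.4 kcal/mol and the 2-chlorophenyl member one of 16.0 kcal/mol; the gap is 2.4 kcal/mol, and the lower barrier is the 2-chlorophenyl member's. In a conductor-like polarizable continuum model of acetonitrile the calculation gives 19.4 kcal/mol for the difluoromethyl member and 16.9 kcal/mol for the 2-chlorophenyl member; between the two lies a gap of 2.5 kcal/mol, the 2-chlorophenyl member being the lower. Going from the gas phase to the conductor-like model of acetonitrile, the barrier of the difluoromethyl member moves by +1.0 kcal/mol, that of the 2-chlorophenyl member by +0.9 kcal/mol; the gap, the 2-chlorophenyl member's barrier less the difluoromethyl member's, goes from -2.4 kcal/mol to -2.5 kcal/mol: a move of 0.1 kcal/mol. With 244 pairs of 171 reactions of this class counted, 0.8 kcal/mol is the median size of a barrier's move and 0.2 kcal/mol that of a gap's; eight of ten gaps move by 0.5 kcal/mol or less; of the 162 pairs whose gap is called in the gas phase, the order is kept in the conductor-like model of acetonitrile by 152, turned round by none and too close to call for 10; this pair is one of those counted. Where a further pair of the class comes in, take the gap in the gas phase as the estimate of the gap in the conductor-like model of acetonitrile, usually to within 0.5 kcal/mol; a single barrier is another matter: its median move, 0.8 kcal/mol, is at least twice the gap's, 0.2 kcal/mol; these numbers are on the change of medium alone, not on how true the continuum model is. Here the gap moves by 0.1 kcal/mol and so lies within the 0.5 kcal/mol that eight of ten keep; the order of the two holds, with the 2-chlorophenyl member the lower in the gas phase as in the conductor-like model of acetonitrile.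

How often such an estimate holds was counted on some computed cases of the class; for further cases it may hold less often.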